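`C[N:9](C)[CH2:6][NH:3][CH:2](C)C`

The bonds to be made and broken lie among four labelled atoms, C2, N3, C6 and N9, in the reaction `C[N:9](C)[CH2:6][NH:3][CH:2](C)C>>C[N:9](C)[CH:2](C)C.[NH:3]=[CH2:6]`. Sorted by what happens to the bonds, this step stands with steps that start from one molecule, from a public data set, recomputed alike, in which likewise a carbon-nitrogen bond forms, two carbon-nitrogen bonds break and a carbon-nitrogen single bond becomes a double bond. The class takes in which changing bonds share an atom and leaves out all else in a structure; in size the members go up to 10 non-hydrogen atoms. The reactant is a neutral open-chain diamine with one methylene carbon, C6, between its two nitrogens. N3 is the secondary nitrogen: it carries one hydrogen and is joined to C6 and to C2, the methine carbon of an isopropyl group, which bears two methyl groups and one hydrogen. N9 is the tertiary nitrogen, with two methyl groups and its bond to C6, and C6 bears two hydrogens. The new bond C2-N9 closes between the isopropyl carbon and the dimethylamino nitrogen. C2-N3 breaks, and C6-N9 breaks. C6-N3 rises to a double bond. At the saddle point, C2, N3, C6 and N9 form a ring of four atoms. One molecule gives two: the tertiary amine `C[CH:2](C)[N:9](C)C`, in which N9 now bears the isopropyl group as its third carbon substituent, and methanimine `[CH2:6]=[NH:3]`, in which N3 bears one hydrogen and a double bond to C6. On geometries from B3LYP-D3(BJ)/def2-SVP throughout: electronic energies in the gas phase, with barriers from the minimum at the reactant end of the path. This step's barrier is 83.1 kcal/mol at B3LYP-D3(BJ)/def2-SVP and 86.3 kcal/mol at ωB97M-V/def2-TZVP: it moves by +3.2 kcal/mol. The 162 steps of its class computed alike show +0.1 kcal/mol in the median for that change, eight of ten between -2.4 kcal/mol and +4.5 kcal/mol: this step lies inside that span. A small median move, +0.1 kcal/mol: the allowance is what to mind; for a next step computed alike expect the barrier at ωB97M-V/def2-TZVP within 4.4 kcal/mol of its barrier at B3LYP-D3(BJ)/def2-SVP plus the class's median: the sum lay that near in eight of ten or more of the steps counted. If nothing is added, this step's barrier at B3LYP-D3(BJ)/def2-SVP is 3.2 kcal/mol off the one at ωB97M-V/def2-TZVP; the sum with the median, 83.2 kcal/mol, is 3.1 kcal/mol off, within the allowance. The 162 steps counted include this step.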